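What did the forecaster have in hand? The two drawn structures, `N[C:4]1([CH2:9][C:7](=O)O)C[CH2:8]1` and `N[C:4](C[CH2:8][C:7](=O)O)=[CH2:9]`, and the list of bonds that change. It had no geometry, no bond order and no energy.

The drawings alone say this. C4 is a member of a three-membered ring and carries the amino group and the methylene C9. C9 in turn carries the carboxyl carbon C7. In the product C7 is attached to C8, the ring is open, and C9 is a terminal methylene. So C8-C7 forms, C4-C8 breaks, C9-C7 breaks, and C4-C9 rises to a double bond.

How did the reasoning go from there? The forecaster pictured the carboxyl carbon passing from one carbon to the other while the ring opens. It reasoned that a carbon carrying a carbonyl oxygen and a hydroxyl group would be a poor migrating partner. The forecaster concluded that C7 should hang between C9 and C8 on two long, weak bonds, and that the barrier should therefore be high. It argued that the amino group and the opening of the ring would help, but that they would buy back only part of the cost. The leaving and the arriving carbon were thought to be alike, so the bridge should be close to symmetric. C8-C7 was expected to be slightly the longer of the pair. From that balance of partial bonds the forecaster inferred a transition state in the middle of the path.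

What has to be known to test this? The place of C7 at the saddle point, where the reacting atoms form a ring of four. On the arriving side the optimised structure has a C8-C7 distance of 2.01 Å at the transition state, and the forecast of 2.25 Å for C8-C7 came out 0.24 Å too long. How stretched is the bond that C7 must give up? It begins with a C9-C7 distance of 1.51 Å at the reactant end of the path, and the saddle point shows a C9-C7 distance of 1.57 Å at the transition state. On this departing side, the forecast of 2.15 Å for C9-C7 came out 0.58 Å too long. The ring bond is the third length to ask about: C4-C8 at the transition state, 2.15 Å, is longer than C9-C7, 1.57 Å.

Lengths are one measure; how much bonding remains is another. A convention is needed here: bond orders are Wiberg bond orders in the IAO basis and charges are IAO charges, at B3LYP-D3(BJ)/def2-SVP. In these terms C4-C8 has covered 82% of the way to its product bond order at the transition state, while C8-C7 has covered 53% of the way to its product bond order and C9-C7 has covered 11% of the way to its product bond order. As for the sequence, along the path C4-C8 changes before C9-C7, and along the path C9-C7 lags behind C8-C7. The path runs in one stage. Where on the path does the saddle point then lie? The three forming and breaking bonds have made 49% of their change in bond order on average at the transition state. The blind forecast that the transition state would be central holds: this is a central transition state.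

Does charge move as the ring bond stretches? C8 goes from a charge of -0.30 e on C8 at the reactant end of the path to a charge of -0.42 e on C8 at the transition state. C4 goes from a charge of 0.14 e on C4 at the reactant end of the path to a charge of 0.29 e on C4 at the transition state.

That leaves the energies, and a word on how they are counted: what follows is electronic energy at M06-2X/def2-TZVP on geometries from B3LYP-D3(BJ)/def2-SVP in the gas phase wherever nothing else is named, with each barrier counted from the minimum at the reactant end of the path. Between its two ends the step has a reaction energy of -9.3 kcal/mol in electronic energy between the minima at the two ends of the path at M06-2X/def2-TZVP//B3LYP-D3(BJ)/def2-SVP in the gas phase. How high is the climb, and does the answer depend on the functional? One alternative yields a barrier of 55.1 kcal/mol in electronic energy above the minimum at the reactant end of the path at ωB97M-V/def2-TZVP//B3LYP-D3(BJ)/def2-SVP in the gas phase. The value to be judged is a barrier of 57.0 kcal/mol in electronic energy above the minimum at the reactant end of the path at M06-2X/def2-TZVP//B3LYP-D3(BJ)/def2-SVP in the gas phase. Against it, the blind forecast of 52.0 kcal/mol for the barrier in electronic energy above the minimum at the reactant end of the path at M06-2X/def2-TZVP//B3LYP-D3(BJ)/def2-SVP in the gas phase came out 5.0 kcal/mol too low.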